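How high is the barrier of the step `COCc1cccc[n:6]1.COC[CH2:1][Br:9]>>COCc1cccc[n+:6]1[CH2:1]COC.[Br-:9]`, and what does that number depend on?

N6 is the nitrogen of a six-membered ring, and the ring carbon next to it carries a methoxymethyl group. C1 is a methylene carbon bonded to Br9 and to a second methoxymethyl group. Reading the two sides of the reaction, the N6-C1 bond forms and the C1-Br9 bond breaks in the same step. Two neutral molecules go in, and a cation with a formal positive charge on N6 comes out beside a bromide anion.

The step drawn here, read from left to right, is a Menshutkin-type alkylation of an azine at nitrogen by an alkyl halide.

From the structures alone, one would expect the nitrogen to be about as nucleophilic as that of an unsubstituted pyridine. The forecaster reasoned that the group beside N6 would raise the barrier a little. The oxygen in the chain might activate C1 by induction, but the forecaster judged that effect small. Bromide should be a good leaving group. The barrier should therefore be typical of a pyridine nitrogen attacking a primary bromide in a polar medium, and the neighbouring group should lift it a little. For the energy of the whole step, the forecaster assumed that the carbon-bromine bond lost and the nitrogen-carbon bond gained would roughly balance. It reasoned that the polar medium would matter a great deal, and it expected the driving force to come mostly from solvation of the charged products. The step should then be downhill, though not dramatically so.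

Unless something else is named, an energy here is an electronic energy at ωB97M-V/def2-TZVP on geometries from B3LYP-D3(BJ)/ma-def2-SVP (with p functions on hydrogen) in a conductor-like polarizable continuum model of acetonitrile, and a barrier is counted from the separated molecules; the geometries were optimised in that medium too.

With that settled, the calculation finds a barrier of 18.1 kcal/mol in electronic energy above the separated molecules at ωB97M-V/def2-TZVP//B3LYP-D3(BJ)/ma-def2-SVP (with p functions on hydrogen) in a conductor-like polarizable continuum model of acetonitrile. On the height of the climb, the blind forecast of 22.0 kcal/mol for the barrier in electronic energy above the separated molecules at ωB97M-V/def2-TZVP//B3LYP-D3(BJ)/ma-def2-SVP (with p functions on hydrogen) in a conductor-like polarizable continuum model of acetonitrile lies 3.9 kcal/mol over the calculated value.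

The same saddle point can now be taken through the other kinds of energy. Next in line stands a barrier of 18.8 kcal/mol in electronic energy with zero-point energy above the separated molecules at ωB97M-V/def2-TZVP//B3LYP-D3(BJ)/ma-def2-SVP (with p functions on hydrogen) in a conductor-like polarizable continuum model of acetonitrile. Then comes a barrier of 19.0 kcal/mol in enthalpy above the separated molecules at ωB97M-V/def2-TZVP//B3LYP-D3(BJ)/ma-def2-SVP (with p functions on hydrogen) in a conductor-like polarizable continuum model of acetonitrile.

The next quantity is the difference between the saddle point and the starting state that enters the rate constant of the step.

The calculation places it at a barrier of 30.5 kcal/mol in free energy (harmonic, 1 atm) above the separated molecules at ωB97M-V/def2-TZVP//B3LYP-D3(BJ)/ma-def2-SVP (with p functions on hydrogen) in a conductor-like polarizable continuum model of acetonitrile. With the low modes treated apart, the figure becomes a barrier of 32.0 kcal/mol in free energy (low modes after Grimme, 1 atm) above the separated molecules at ωB97M-V/def2-TZVP//B3LYP-D3(BJ)/ma-def2-SVP (with p functions on hydrogen) in a conductor-like polarizable continuum model of acetonitrile. The other standard state gives a barrier of 28.6 kcal/mol in free energy (harmonic, 1 M) above the separated molecules at ωB97M-V/def2-TZVP//B3LYP-D3(BJ)/ma-def2-SVP (with p functions on hydrogen) in a conductor-like polarizable continuum model of acetonitrile and a barrier of 30.1 kcal/mol in free energy (low modes after Grimme, 1 M) above the separated molecules at ωB97M-V/def2-TZVP//B3LYP-D3(BJ)/ma-def2-SVP (with p functions on hydrogen) in a conductor-like polarizable continuum model of acetonitrile.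

So far, every count has started from the separated molecules. The path also has a minimum at its reactant end, where the two partners sit together, and this is a second starting point. From there the saddle point stands at a barrier of 23.0 kcal/mol in electronic energy above the complex of the two partners at ωB97M-V/def2-TZVP//B3LYP-D3(BJ)/ma-def2-SVP (with p functions on hydrogen) in a conductor-like polarizable continuum model of acetonitrile. The same zero yields a barrier of 24.6 kcal/mol in free energy (harmonic, 1 atm) above the complex of the two partners at ωB97M-V/def2-TZVP//B3LYP-D3(BJ)/ma-def2-SVP (with p functions on hydrogen) in a conductor-like polarizable continuum model of acetonitrile. It also yields a barrier of 23.6 kcal/mol in free energy (low modes after Grimme, 1 atm) above the complex of the two partners at ωB97M-V/def2-TZVP//B3LYP-D3(BJ)/ma-def2-SVP (with p functions on hydrogen) in a conductor-like polarizable continuum model of acetonitrile.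

The step leads on to the products. The path closes with a reaction energy in electronic energy between the minima at the two ends of the path at ωB97M-V/def2-TZVP//B3LYP-D3(BJ)/ma-def2-SVP (with p functions on hydrogen) in a conductor-like polarizable continuum model of acetonitrile that comes to -16.0 kcal/mol. The geometry method has a reaction energy in electronic energy between the minima at the two ends of the path at B3LYP-D3(BJ)/ma-def2-SVP (with p functions on hydrogen) in a conductor-like polarizable continuum model of acetonitrile that comes to -19.9 kcal/mol. The two sides show a reaction energy in electronic energy between the separate, relaxed molecules of the two sides at ωB97M-V/def2-TZVP//B3LYP-D3(BJ)/ma-def2-SVP (with p functions on hydrogen) in a conductor-like polarizable continuum model of acetonitrile that comes to -16.8 kcal/mol. As for the energy of the whole step, the blind forecast of -10.0 kcal/mol for the reaction energy in electronic energy between the separate, relaxed molecules of the two sides at ωB97M-V/def2-TZVP//B3LYP-D3(BJ)/ma-def2-SVP (with p functions on hydrogen) in a conductor-like polarizable continuum model of acetonitrile lies 6.8 kcal/mol over the calculated value.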